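`CC(=O)c1ccc([C@H:3]2[CH:1]=[CH:9][CH2:8][O:7][S@:2]2=O)cc1>>CC(=O)c1ccc(/[CH:3]=[CH:1]/[CH:9]=[CH2:8])cc1.O=[S:2]=[O:7]`

`O=[S@@:2]1[O:7][CH2:8][CH:9]=[CH:1][C@@H:3]1c1ccoc1>>O=[S:2]=[O:7].c1cc(/[CH:3]=[CH:1]/[CH:9]=[CH2:8])co1`

The pair shown is made of two reactions of a single class: from left to right as drawn, a retro-hetero-Diels-Alder loss of sulfur dioxide from a sultine to a diene each time.

In both the 4-acetylphenyl member and the 3-furyl member, the left-hand side is a single molecule with a six-membered ring that runs through C3, S2, O7, C8, C9 and C1 and closes back on C3. The ring holds a double bond between C1 and C9, and S2 carries a second oxygen outside the ring. The right-hand side of each reaction holds two molecules: sulfur dioxide, built from S2, O7 and that second oxygen, and an open-chain diene with the carbon chain C3, C1, C9, C8. Two bonds break, the same two in both members: C3-S2 and C8-O7. With them the ring is gone. C3-C1 rises to a double bond, C9-C8 rises to a double bond, and C1-C9 drops to a single bond. O7-S2 rises to a double bond.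

The one group that is changed stands on C3: a 4-acetylphenyl group in the 4-acetylphenyl member, a 3-furyl group in the 3-furyl member. On the left-hand side it sits directly on an atom whose bonds change, the ring carbon joined to S2 and C1. On the right-hand side it sits on the same atom, now the end of the diene remote from C8. The acetyl group lies further off, para to C3 on the benzene ring. The furan ring is bonded to C3 through a ring carbon that is not next to the furan oxygen.

Only the level changes; the reaction energies stay electronic and in the gas phase; the structures of reactants and products were optimised once, at B3LYP-D3(BJ)/def2-SVP, and both levels use them; either member's reaction energy is a difference between the separate, relaxed molecules of the two sides: right-hand side less left-hand side; which member has the lower, that is the more negative, reaction energy is said only for differences above 1.0 kcal/mol.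

The reaction energies at B3LYP-D3(BJ)/def2-SVP are 11.4 kcal/mol (the 4-acetylphenyl member) and 10.5 kcal/mol (the 3-furyl member); neither is named as the lower, since 0.9 kcal/mol is too close to call.

At ωB97M-V/def2-TZVP the 4-acetylphenyl member shows a reaction energy of 6.2 kcal/mol, the 3-furyl member one of 5.1 kcal/mol; the difference comes to 1.1 kcal/mol, and the lower value belongs to the 3-furyl member.

Run the 3-furyl member's reaction forwards and the 4-acetylphenyl member's backwards, on paper: the energy of that exchange is the 3-furyl member's reaction energy less the 4-acetylphenyl member's.

From B3LYP-D3(BJ)/def2-SVP to ωB97M-V/def2-TZVP, -5.2 kcal/mol is the shift of the 4-acetylphenyl member's reaction energy and -5.4 kcal/mol that of the 3-furyl member's: the difference goes from -0.9 kcal/mol to -1.1 kcal/mol, a change of 0.2 kcal/mol.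

For this class the count runs over 240 pairs, which draw on 221 reactions: one reaction energy shifts by 5.6 kcal/mol and a pair's difference by 0.4 kcal/mol (median sizes); in eight pairs out of ten the difference changes by 1.4 kcal/mol at most; a lower member can be named at B3LYP-D3(BJ)/def2-SVP in 132 pairs: at ωB97M-V/def2-TZVP the same member is lower in 105, the other in none, and the call is too close in 27; this pair was itself counted.

If a further pair from the class is to be judged, take the difference at ωB97M-V/def2-TZVP to be its value at B3LYP-D3(BJ)/def2-SVP: within 1.4 kcal/mol of that value eight times out of ten; the lower member stays the lower in 105 of 132 pairs that can be ranked; the 0.4 kcal/mol of a difference compares with 5.6 kcal/mol for a reaction energy on its own: at least double; agreement between the two settings is counted; the accuracy of either level is a separate matter.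

This pair: a change of 0.2 kcal/mol in the difference, within the 1.4 kcal/mol that covers eight pairs in ten; the call is too close at B3LYP-D3(BJ)/def2-SVP; at ωB97M-V/def2-TZVP the lower reaction energy belongs to the 3-furyl member.

How often such an estimate holds was counted on some computed cases of the class; for further cases it may hold less often.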